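How far along its path does the saddle point of this step lie, and does this step go with others of its class?

Look at the bonds that have to be made and broken in `COC(OC)[CH2:2][C:6][N:3](C)C>>COC(OC)/[CH:2]=[CH:6]/[N:3](C)C`: H2-C6 forms and H2-C2 breaks.

As drawn, from left to right, this step is a 1,2-shift of hydrogen in a singlet carbene.

Let us read the reactant, `COC([CH2:2][C:6][N:3](C)C)OC`, atom by atom from the left. A carbon carrying two methoxy groups and one hydrogen stands there, the central carbon of a dimethyl acetal. That acetal carbon is bonded to C2. C2 is a methylene carbon: it carries H2 and a second hydrogen, and its other two bonds go to the acetal carbon and to C6. C6 is the carbene carbon. As drawn, it has two neighbours and carries no hydrogen: C2 on one side and N3 on the other. N3 carries two methyl groups, so a dimethylamino group sits directly on the carbene carbon, while the two methoxy groups sit on the carbon next to C2.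

Now follow H2. It starts on C2, and its new partner is C6, the carbon directly bonded to C2. One hydrogen therefore crosses one existing carbon-carbon bond. Nothing enters and nothing leaves: the reactant and the product are isomers.

The product, `COC(/[CH:2]=[CH:6]/[N:3](C)C)OC`, carries the result of that move. C6 now has three neighbours: the former H2, N3 and C2. C2 also has three neighbours: its remaining hydrogen, the acetal carbon and C6. C2-C6 rises to a double bond, and the product is an enamine, with N3 on one end of that double bond and the acetal carbon on the other.

Everything else stays in place as drawn. C6-N3 appears as a single bond in both structures, and the dimethylamino group remains on C6. The acetal carbon remains on C2, and the carbon-oxygen bonds of its two methoxy groups appear unchanged on both sides.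

The question for the path is therefore how far H2-C6 and H2-C2 have come at the saddle point.

A bond's progress is the share made of its change in Wiberg bond order from end to end of the path; the energies, electronic, in the gas phase, at B3LYP-D3(BJ)/def2-SVP, count from the minimum at the reactant end of the path.

The barrier comes to 30.0 kcal/mol, the reaction energy to -34.4 kcal/mol.

The saddle point has H2-C6 at 1.29 Å (bond order 0.49) and H2-C2 at 1.36 Å (bond order 0.42).

There the two forming and breaking bonds have come 53% of their way on the mean; in its class, 74 steps computed alike, the median is 48% and eight of ten lie between 38% and 52%: this step lies at the upper edge of that span, within a point of its end.

Of these steps the half with a reaction energy of -53.6 kcal/mol or under has its saddle points at a median of 44%, the other half at 51%: in this class the bonds have come less far at the saddle points of the more downhill steps; this step is of the less downhill half.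

Three classes computed alike, in the order of their median reaction energies, each with that median and with the median of how far the bonds have come at its saddle points: this step's class, 74 steps: -53.6 kcal/mol, 48%; a [4+2] cycloaddition of an alpha-oxoketene with a carbonyl compound to a 1,3-dioxin-4-one, 91 steps: -23.1 kcal/mol, 24%; a ring opening of an aziridine to an azomethine ylide, 51 steps: -1.2 kcal/mol, 58%.

Within 10 points of the median of this step's class: there lie eight of ten or more of its steps, and so much a next step of the class has to allow for; less far the more downhill that next step is. At the more reliable ωB97M-V/def2-TZVP the median reaction energy for the ring opening of an aziridine to an azomethine ylide would be about +7 kcal/mol in place of -1.2 kcal/mol, so over half of the steps counted for it are uphill, not downhill.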